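Look at the groups in this reaction, as drawn: `[OH+]=C(/[CH:5]=[CH:6]/C(F)(F)F)/[CH:1]=[CH:3]/C(F)(F)F>>OC1=[CH:1][C@H:3](C(F)(F)F)[C@@H:6](C(F)(F)F)[CH+:5]1`. A trifluoromethyl group sits on C3, another sits on C6, and each of these two carbons also carries one hydrogen. As drawn, from left to right, this step is a Nazarov cyclisation.

What stands next to those two carbons? C3 is doubly bonded to C1, and C6 is doubly bonded to C5. C1 and C5 each bear one hydrogen, and both are joined to one central carbon, which carries no label. That central carbon is doubly bonded to an oxygen with a hydrogen on it, and the oxygen bears the positive charge as drawn. So what is the reactant? You are looking at a ketone protonated on oxygen, with two alkene arms, and each arm ends in a carbon that bears a trifluoromethyl group.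

Now, which bonds change? The two arm ends, C3 and C6, become bonded to each other: C6-C3 forms. C6-C5 drops to a single bond, and C1-C3 drops to a single bond.

And what is new in the product? You now have a five-membered carbon ring, made up of the central carbon, C1, C3, C6 and C5. C3 and C6 are drawn as stereocentres, each with its hydrogen and its trifluoromethyl group. The oxygen is now a hydroxyl group, and its ring carbon has a double bond to C1. The positive charge is drawn on C5, which keeps one hydrogen.

Gas phase, electronic energies, barriers from the reactant at its lowest located minimum; the geometries come from B3LYP-D3(BJ)/def2-SVP. -0.8 kcal/mol: by so much this step's barrier moves from B3LYP-D3(BJ)/def2-SVP, 21.9 kcal/mol, to ωB97M-V/def2-TZVP, 21.1 kcal/mol. Among the 73 steps of its class computed alike the median move is -1.3 kcal/mol; between -3.7 kcal/mol and +0.2 kcal/mol lie eight of ten: this step lies inside that span. The barrier at B3LYP-D3(BJ)/def2-SVP with the class's median added came within 2.4 kcal/mol of the barrier at ωB97M-V/def2-TZVP in eight of ten or more of these steps: allow for as much on a next step of the class. This step's own sum, 20.6 kcal/mol, misses its barrier at ωB97M-V/def2-TZVP by 0.5 kcal/mol: within the allowance; taken as it is, the barrier at B3LYP-D3(BJ)/def2-SVP misses that at ωB97M-V/def2-TZVP by 0.8 kcal/mol; this step is one of the 73 steps counted.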